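Which number is the barrier of this step, when one saddle point can be quoted in several ways?

The bonds to be made and broken in `CC(=O)O/[C:9](=[CH:10]/[CH-:6][N+:4](C)=[CH2:8])[CH3:3]>>CC(=O)O[C:9](/[CH:10]=[CH:6]\[N:4](C)[CH3:8])=[CH2:3]` are these: H3-C8 forms and H3-C3 breaks. As drawn, from left to right, this step is a [1,6] shift of hydrogen from a methyl group, cis to the dipole on the far carbon of the vinyl group, to the methylene end of a vinyl azomethine ylide, giving an N-methyl-1-aminodiene. Read the two structures side by side and more of the drawing changes with that hydrogen. C3-C9 rises to a double bond, and so does C10-C6. C9-C10 drops to a single bond, and so does N4-C8. The reactant carries a formal plus on N4 and a formal minus on C6, and the product carries no formal charge.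

What is there to ask? How high does the saddle point stand above the reactant? What does each kind of energy place there? And where does the step arrive?

We need one agreed reference before any number can mean anything. Unless something else is named, an energy here is an electronic energy at ωB97M-V/def2-TZVP on geometries from B3LYP-D3(BJ)/def2-SVP in the gas phase and a barrier is counted from the minimum at the reactant end of the path. On that footing, the calculation gives the step a barrier that comes to 6.9 kcal/mol above the minimum at the reactant end of the path, in electronic energy at ωB97M-V/def2-TZVP//B3LYP-D3(BJ)/def2-SVP in the gas phase.

Now walk through the kinds of energy, one term at a time. Zero-point energy is the next term, and with it the step has a barrier that comes to 5.2 kcal/mol above the minimum at the reactant end of the path, in electronic energy with zero-point energy at ωB97M-V/def2-TZVP//B3LYP-D3(BJ)/def2-SVP in the gas phase. At B3LYP-D3(BJ)/def2-SVP in the gas phase, electronic energy with zero-point energy in place of electronic energy lowers the barrier, counted from the minimum at the reactant end of the path, by 1.7 kcal/mol.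

The enthalpy of activation is the enthalpy of the transition state minus that of the reactant, each being the electronic energy with its zero-point and thermal terms and the pressure-volume term. In enthalpy, the step has a barrier that comes to 4.5 kcal/mol above the minimum at the reactant end of the path, in enthalpy at ωB97M-V/def2-TZVP//B3LYP-D3(BJ)/def2-SVP in the gas phase. At B3LYP-D3(BJ)/def2-SVP in the gas phase, enthalpy in place of electronic energy lowers the barrier, counted from the minimum at the reactant end of the path, by 2.4 kcal/mol.

Free energy comes next, and the step then has a barrier that comes to 6.1 kcal/mol above the minimum at the reactant end of the path, in free energy (harmonic, 1 atm) at ωB97M-V/def2-TZVP//B3LYP-D3(BJ)/def2-SVP in the gas phase. At B3LYP-D3(BJ)/def2-SVP in the gas phase, free energy (harmonic, 1 atm) in place of electronic energy moves the barrier, counted from the minimum at the reactant end of the path, by 0.8 kcal/mol: the two values count as about the same. Take the low modes after Grimme, and the calculation arrives at a barrier that comes to 6.0 kcal/mol above the minimum at the reactant end of the path, in free energy (low modes after Grimme, 1 atm) at ωB97M-V/def2-TZVP//B3LYP-D3(BJ)/def2-SVP in the gas phase.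

The standard state is the remaining choice. Changing it, the harmonic treatment comes to a barrier that comes to 6.1 kcal/mol above the minimum at the reactant end of the path, in free energy (harmonic, 1 M) at ωB97M-V/def2-TZVP//B3LYP-D3(BJ)/def2-SVP in the gas phase. The treatment after Grimme stands at a barrier that comes to 6.0 kcal/mol above the minimum at the reactant end of the path, in free energy (low modes after Grimme, 1 M) at ωB97M-V/def2-TZVP//B3LYP-D3(BJ)/def2-SVP in the gas phase.

All of these belong to the one saddle point between the two drawn structures. Where does the step lead?

The step ends with a -25.9 kcal/mol reaction energy between the minima at the two ends of the path, in electronic energy at ωB97M-V/def2-TZVP//B3LYP-D3(BJ)/def2-SVP in the gas phase. It also has a -23.3 kcal/mol reaction energy between the minima at the two ends of the path, in electronic energy at B3LYP-D3(BJ)/def2-SVP in the gas phase.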